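The reaction joins the bromodiene `C=CC(=C)Br` to an aldehyde, `O=CCc1ccco1` in the 2-furyl member, and is written for that member as `Br[C:6]([CH:7]=[CH2:5])=[CH2:2].c1coc(C[CH:3]=[O:8])c1>>Br[C:6]1=[CH:7][CH2:5][C@@H:3](Cc2ccco2)[O:8][CH2:2]1`. Bromine sits on C6, an inner carbon of the diene, and C6 is bonded to the terminus C2. The other terminus, C5, is bonded to C7. The aldehyde supplies C3 and O8. Two bonds form, C5-C3 and C2-O8, and a ring of six atoms closes with O8 as its one oxygen. C3-O8 drops to a single bond, C5-C7 and C6-C2 drop to single bonds, and C7-C6 rises to a double bond. The two members share this diene and differ in the group on C3. In the 2-furyl member C3 carries one methylene carbon and then a furan ring. In the benzyl member C3 carries two methylene carbons and then a phenyl ring. The varied group is attached at C3, an atom that gains a bond, and each ring stands further off behind saturated carbon. The forecaster reasoned that the furan oxygen would pull electron density through the sigma framework, which would make C3 a slightly better electrophile toward the diene terminus. A phenyl ring two methylene carbons away should leave a plain alkyl substituent with no such polarization. The forecaster pictured the nearby furan ring picking up weak contacts with the diene framework. The forecaster judged both groups insulated from the reacting centre. It expected the two barriers to lie close together, with the 2-furyl member below the benzyl member. Unless something else is named, barriers are counted from the separated molecules and given in electronic energy, in the gas phase, at ωB97M-V/def2-TZVP//B3LYP-D3(BJ)/def2-SVP. On the order of the two members, the blind forecast that the 2-furyl member would have the lower barrier holds: the barrier in electronic energy above the separated molecules at ωB97M-V/def2-TZVP//B3LYP-D3(BJ)/def2-SVP in the gas phase for the 2-furyl member, 25.5 kcal/mol, is lower than that for the benzyl member, 27.5 kcal/mol. The blind forecast of 1.5 kcal/mol for the gap by which the 2-furyl member would lie below the other, both barriers taken in electronic energy above the separated molecules at ωB97M-V/def2-TZVP//B3LYP-D3(BJ)/def2-SVP in the gas phase, came out 0.5 kcal/mol too small, which counts as a hit. In going from the benzyl member to the 2-furyl member, the barrier in electronic energy above the separated molecules at ωB97M-V/def2-TZVP//B3LYP-D3(BJ)/def2-SVP in the gas phase of the 2-furyl member lies 2.0 kcal/mol below that of the benzyl member. For the transition states, the bond orders are of Wiberg's kind, in the IAO basis and the charges are IAO charges, at B3LYP-D3(BJ)/def2-SVP. The bond that reaches the substituted atom is C5-C3, and the bond at the other end of the forming ring is then C2-O8. Taking these bonds and their four atoms in turn, the two members are about the same in the C5-C3 distance, the C2-O8 distance, the charge on C5, the charge on C2, the charge on C3 and the charge on O8, all at the transition state. Along the path of each member, the transition state is central in both members. The step ends at the ring product, and the reaction energy in electronic energy between the separate, relaxed molecules of the two sides at ωB97M-V/def2-TZVP//B3LYP-D3(BJ)/def2-SVP in the gas phase for the benzyl member, -29.7 kcal/mol, and that for the 2-furyl member, -30.7 kcal/mol, are about the same. A second pair of barriers completes the comparison, and the barrier in electronic energy above the separated molecules at B3LYP-D3(BJ)/def2-SVP in the gas phase for the benzyl member, 21.8 kcal/mol, is higher than that for the 2-furyl member, 20.1 kcal/mol.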